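On seeing `CO/[CH:9]=[CH:3]/[CH:7]=[CH2:4].O=[N+]([O-])/[CH:6]=[CH:1]/C(F)(F)F>>CO[C@H:9]1[CH:3]=[CH:7][CH2:4][C@H:1](C(F)(F)F)[C@H:6]1[N+](=O)[O-]`, the forecaster thought of a strongly polarized pair. As drawn, from left to right, this step is a Diels-Alder reaction. Partner A is `[CH2:4]=[CH:7]/[CH:3]=[CH:9]/OC`, which bears C3, C4, C7 and C9, and partner B is `O=[N+]([O-])/[CH:6]=[CH:1]/C(F)(F)F`, which bears C1 and C6. Read from the drawing, two bonds form, C4-C1 and C9-C6, and a ring of six atoms closes. C7-C3 rises to a double bond. C3-C9, C4-C7 and C1-C6 each drop to a single bond. The methoxy group stands on C9, the nitro group on C6 and the trifluoromethyl group on C1.

What would someone holding only these structures make of the new bonds? The forecaster reasoned that the bond between C9 and C6 would join the two most polarized carbons, a mistaken choice, since the methoxy group makes C4 the nucleophilic end and the nitro group makes C1 the electrophilic one. On the forecaster's premise, the C9-C6 bond should form first and should be the shorter of the two. C4-C1 should stay long. The forecaster pictured the methoxy and nitro groups stabilizing a developing separation of charge. The forecaster concluded that only one bond would be substantially developed at the transition state. That transition state should be early. And the height of the climb? The forecaster reasoned that a pair matched in electron demand would keep the electronic barrier down. It reasoned that bringing two molecules together would add an entropy cost on top.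

What has to be known first is whether the calculation finds a saddle point between the two sides. It finds one, with a single imaginary frequency of 327i cm-1. How many stages does the path pass through? The path has a single stage.

Next come the distances, each taken on its own. For the bond from the methylene end of partner A, the saddle point shows C4-C1 at 2.09 Å at the transition state, and the forecast of 2.70 Å for C4-C1 came out 0.61 Å too long. The adduct has C4-C1 at 1.54 Å at the product end of the path. That leaves the bond between the carbons bearing the methoxy and nitro groups. Here the optimised structure has C9-C6 at 2.62 Å at the transition state. The forecast of 2.10 Å for C9-C6 came out 0.52 Å too short. The adduct has C9-C6 at 1.57 Å at the product end of the path.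

Lengths are one measure, and a sceptic wants a second one for the bonding itself. By bond order is meant the Wiberg bond order in the IAO basis, by charge the IAO charge, at B3LYP-D3(BJ)/def2-SVP. How far has each forming bond come? The transition state carries a C4-C1 bond order of 0.44 at the transition state and a C9-C6 bond order of 0.15. Inside partner A, the same structure holds a C7-C3 bond order of 1.37, a C4-C7 bond order of 1.43 and a C3-C9 bond order of 1.46. Partner B shows a C1-C6 bond order of 1.42. C4-C1 has covered 43% of the way to its product bond order, and C9-C6 has covered 14% of the way to its product bond order. The two forming bonds have made 29% of their change in bond order on average. As for the place of the saddle point on the path, the blind forecast that the transition state would be early holds: this is an early transition state.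

What remains are the energies. What follows is free energy (low modes after Grimme, 1 atm) at ωB97M-V/def2-TZVP on geometries from B3LYP-D3(BJ)/def2-SVP in the gas phase, with each barrier counted from the separated molecules, wherever nothing else is named. Which pair of frontier orbitals lies closer in energy? The gap from the HOMO of partner A to the LUMO of partner B at B3LYP-D3(BJ)/def2-SVP, 2.4 eV, is smaller than the gap from the HOMO of partner B to the LUMO of partner A at B3LYP-D3(BJ)/def2-SVP, 8.2 eV. How much charge has crossed between the partners? Partner A has given up 0.31 e of charge at the transition state, and partner B has taken up 0.31 e of charge at the transition state. What does it cost to bend each partner into its shape at the saddle point? The electronic distortion energy of partner A at B3LYP-D3(BJ)/def2-SVP in the gas phase, 15.4 kcal/mol, is larger than that of partner B, 12.9 kcal/mol. Against that cost stands an electronic interaction energy of -29.2 kcal/mol between the two distorted partners at the transition state at B3LYP-D3(BJ)/def2-SVP in the gas phase. Where does the path end? The calculation puts the two sides apart by a reaction energy of -27.1 kcal/mol at ωB97M-V/def2-TZVP//B3LYP-D3(BJ)/def2-SVP in the gas phase, in free energy (low modes after Grimme, 1 atm), between the separate, relaxed molecules of the two sides.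

The last question is the height of the climb. One set of structures, the saddle point and the minima on both sides as optimised at B3LYP-D3(BJ)/def2-SVP, gives a barrier in free energy (low modes after Grimme, 1 atm) above the separated molecules in the gas phase of 15.9 kcal/mol at B3LYP-D3(BJ)/def2-SVP, 18.5 kcal/mol at M06-2X/6-31G(d), 15.0 kcal/mol at PBE0-D3(BJ)/def2-SVP, 23.0 kcal/mol at ωB97X-D/6-311+G(d,p) and 24.9 kcal/mol at ωB97M-V/def2-TZVP. The blind forecast of 24.0 kcal/mol for the barrier in free energy (low modes after Grimme, 1 atm) above the separated molecules at ωB97M-V/def2-TZVP//B3LYP-D3(BJ)/def2-SVP in the gas phase came out 0.9 kcal/mol too low, which counts as a hit.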